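`COc1cccc([C@H:2]([CH:4]=[CH2:5])[S:3][C:9]#[N:1])c1>>COc1cccc(/[CH:2]=[CH:4]/[CH2:5][N:1]=[C:9]=[S:3])c1` is the 3-methoxyphenyl member, and `C1CCC([C@@H:2]([CH:4]=[CH2:5])[S:3][C:9]#[N:1])C1>>C1CCC(/[CH:2]=[CH:4]/[CH2:5][N:1]=[C:9]=[S:3])C1` is the cyclopentyl member. The two reactions shown share their class: either one, taken from left to right as drawn, is a [3,3]-sigmatropic rearrangement of an allylic cyanate or thiocyanate to an isocyanate or isothiocyanate.

One group separates the two reactions, the group on C2: a 3-methoxyphenyl ring in the 3-methoxyphenyl member, a five-membered carbon ring in the cyclopentyl member. The left-hand side of each reaction is an allylic thiocyanate, in which C2 carries sulfur S3 and the vinyl carbons C4 and C5, while S3 carries the cyano group of C9 and N1. The right-hand side of each is an allylic isothiocyanate, with its nitrogen N1 on the methylene carbon C5. The change of bonds is the same in both members. N1-C5 is a new bond, and S3-C2 is lost. C2-C4 rises to a double bond, and C4-C5 drops to a single bond. C9-S3 rises to a double bond, and N1-C9 is a triple bond on the left-hand side and a double bond on the right-hand side. The changed group sits directly on C2, an atom whose bonds change, on both sides of each reaction. On the left-hand side C2 is the carbon that holds S3; on the right-hand side it is the alkene carbon bonded to C4. The methoxy group of the 3-methoxyphenyl member stands further off, at the meta position of the ring.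

The same structures, optimised at B3LYP-D3(BJ)/def2-SVP, are used for both kinds of energy, and the harmonic frequencies come from that level; for both members the reaction energy is taken between the reactant and the product, each at its lowest located minimum, right-hand side less left-hand side; what is compared throughout is the reaction energy at B3LYP-D3(BJ)/def2-SVP in the gas phase; a difference of 1.0 kcal/mol or less is too close to call; above that, the lower reaction energy is the more negative or less positive one; in the free energies the temperature is 298.15 K and each molecule is an ideal gas at 1 atm. Taken in electronic energy, the reaction energy is -16.5 kcal/mol in the 3-methoxyphenyl member's case and -12.3 kcal/mol in the cyclopentyl member's; the two differ by 4.2 kcal/mol, with the 3-methoxyphenyl member the lower. In free energy, -16.0 kcal/mol is computed as the reaction energy of the 3-methoxyphenyl member, -12.8 kcal/mol as that of the cyclopentyl member; the 3-methoxyphenyl member's reaction energy is the lower of the two, by 3.2 kcal/mol. Run the cyclopentyl member's reaction forwards and the 3-methoxyphenyl member's backwards, on paper: the energy of that exchange is the cyclopentyl member's reaction energy less the 3-methoxyphenyl member's. From electronic energy to free energy, +0.5 kcal/mol is the shift of the 3-methoxyphenyl member's reaction energy and -0.5 kcal/mol that of the cyclopentyl member's; that takes the difference from +4.2 kcal/mol to +3.2 kcal/mol: a change of 1.0 kcal/mol. In this class, where 205 pairs of 147 reactions are counted, by size, reaction energies shift by 0.6 kcal/mol in the median and differences change by 0.7 kcal/mol; eight in ten differences change by no more than 1.3 kcal/mol; a lower member can be named in electronic energy in 151 pairs: in free energy the same member is lower in 121, the other in none, and the call is too close in 30; that count includes this pair. For one more pair from the class, no correction is applied: the difference in electronic energy is taken over in free energy, and eight times out of ten that misses by 1.3 kcal/mol or less; the lower member stays the lower in 121 of 151 pairs that can be ranked; for a single reaction energy the median shift, 0.6 kcal/mol, is not above the 0.7 kcal/mol by which a difference changes; whether the harmonic treatment is right in itself, these counts do not say. Held against that rule, this pair's difference changes by 1.0 kcal/mol, within the rule's 1.3 kcal/mol; in electronic energy as in free energy, the lower reaction energy belongs to the 3-methoxyphenyl member.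

How often such an estimate holds was counted on some computed cases of the class; for further cases it may hold less often.

On the same geometries the more reliable ωB97M-V/def2-TZVP gives electronic reaction energies of -7.1 kcal/mol for the 3-methoxyphenyl member and -4.4 kcal/mol for the cyclopentyl member.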